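Question: for the rearrangement `N[C:2]1=[CH:8]C[O:9][C:7](=O)C1>>N[C@:2]1([C@@H:8]2C[O:9]2)C[C:7]1=O`, how high is the barrier, how long are the two changing bonds of O9 at the saddle point, and where along the way does that saddle point lie?

On seeing the structures, the forecaster thought of one reorganisation in which the six-membered ring would give way to two three-membered rings joined by a single bond. The drawn structures say what must happen. The reactant `N[C:2]1=[CH:8]C[O:9][C:7](=O)C1` holds O9 between C7, the carbonyl carbon, and a methylene group next to C8. In the product `N[C@:2]1([C@@H:8]2C[O:9]2)C[C:7]1=O` the bond C7-O9 breaks, the bond C8-O9 forms and closes a three-membered ring with oxygen in it, and the bond C7-C2 forms and closes a three-membered carbon ring that keeps the carbonyl group. C2 carries the amino group on both sides of the arrow.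

The forecaster reasoned, mistakenly, that the amino group should make C2 ready to attack C7, whereas in an enamine the nucleophilic carbon is the far one, here C8. It thought that the departure of O9 from C7 would be the natural counterpart of that attack. The forecaster judged that two small rings in the product should make the step costly in energy, and it concluded that the transition state should therefore look like the product. It pictured a ring that would already be contracted at the saddle point, with C2 and C7 expected to lie close to each other. For the leaving side, the forecaster expected C7-O9 to be well stretched. For the arriving side, it reasoned that O9 should already be mostly bound to C8, since that new bond would have to make up for the one that O9 gives up. With neither solvent nor catalyst to help, the forecaster expected a very high barrier.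

Now the calculation, beginning with the geometry. The four reacting atoms C2, C8, O9 and C7 make up the ring in which everything happens, and the path runs in one stage. The oxygen starts from C7-O9 measuring 1.34 Å at the reactant end of the path. At the saddle point the calculation gives C7-O9 measuring 2.11 Å at the transition state. On this length: the forecast of 2.20 Å for C7-O9 came out 0.09 Å too long, which counts as a hit. The other bond of O9 comes next, and the calculation gives C8-O9 measuring 1.89 Å, on its way to C8-O9 measuring 1.42 Å at the product end of the path. On this length: the blind forecast of 1.75 Å for C8-O9 at the transition state came out 0.14 Å too short, which counts as a hit. The carbon-carbon closure is found as C7-C2 measuring 1.66 Å, against C7-C2 measuring 1.48 Å at the product end of the path.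

How far has each bond come? A word on the measures: charges are IAO charges and bond orders are Wiberg bond orders in the IAO basis, at B3LYP-D3(BJ)/def2-SVP. By these measures C7-O9 has made 75% of its change in bond order at the transition state, and C7-C2 has made 65% of its change in bond order. For the oxygen ring, C8-O9 has made 48% of its change in bond order. Between the two new bonds, C7-C2 is further along than C8-O9 at the transition state. The former double bond appears as C2-C8 with a bond order of 1.21 at the transition state. The calculation also finds that on average the three forming and breaking bonds stand at 63% of their change in bond order, with a synchronicity of 0.88 at the transition state. On the place of the saddle point: the blind forecast that the transition state would be late holds: the saddle point is late.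

The charges on the travelling oxygen belong here too. The calculation gives -0.33 e on O9 at the reactant end of the path and -0.51 e on O9 at the transition state. Its new partner carries -0.28 e on C8 at the reactant end of the path and 0.04 e on C8 at the transition state.

Last, the energies. The convention is this: unless something else is named, an energy here is an electronic energy at ωB97M-V/def2-TZVP on geometries from B3LYP-D3(BJ)/def2-SVP in the gas phase, and a barrier is counted from the minimum at the reactant end of the path. Between the two ends the calculation gives a reaction energy in electronic energy between the minima at the two ends of the path at ωB97M-V/def2-TZVP//B3LYP-D3(BJ)/def2-SVP in the gas phase that comes to 66.7 kcal/mol. For the climb it gives a 103.9 kcal/mol barrier in electronic energy above the minimum at the reactant end of the path at ωB97M-V/def2-TZVP//B3LYP-D3(BJ)/def2-SVP in the gas phase. On the barrier: the blind forecast of 65.0 kcal/mol for the barrier in electronic energy above the minimum at the reactant end of the path at ωB97M-V/def2-TZVP//B3LYP-D3(BJ)/def2-SVP in the gas phase came out 38.9 kcal/mol too low.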